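`CCC(=O)C1CC[C:3](=[O+:8][O-:6])CC1`

Two ring methylene groups flank C3, and O8 and O6 stand in a chain on it, in the step drawn as `CCC(=O)C1CC[C:3](=[O+:8][O-:6])CC1>>CCC(=O)C1CC[C:3]2(CC1)[O:8][O:6]2`. The step drawn here, read from left to right, is a closure of a carbonyl oxide to a dioxirane.

What does the molecule on the left hold? Its skeleton is a six-membered carbon ring. One ring carbon carries a propanoyl group, a carbonyl with an ethyl chain on it. Across the ring from that carbon stands C3, joined by a double bond to O8, and O8 is joined by a single bond to O6. O8 bears a formal positive charge and O6 a formal negative charge.

What does the molecule on the right hold? Beside the six-membered ring it has a three-membered ring of one carbon and two oxygen atoms. C3, O8 and O6 are the members of that ring, and C3 is the one atom shared by both rings. Neither oxygen bears a formal charge.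

Which bonds are new, and which are gone? C3-O6 forms as a new bond. C3-O8 drops to a single bond. No drawn bond is gone. C3 ends with four single bonds, two of them to oxygen, and O6 now has two bonds.

By reaction energy is meant the difference between the reactant and the product, each at its lowest located minimum; the comparison is of electronic energies in the gas phase; one set of geometries, optimised at B3LYP-D3(BJ)/def2-SVP, serves both levels. From M06-2X/def2-TZVP to ωB97M-V/def2-TZVP this step's reaction energy goes from -27.1 kcal/mol to -25.7 kcal/mol; that is a shift of +1.4 kcal/mol. For this class (32 counted steps), the median shift is +1.3 kcal/mol and eight of ten fall between +1.0 kcal/mol and +1.4 kcal/mol; this step is not among those counted; it lies at the upper end of that span. For a further step in this class, the reaction energy at ωB97M-V/def2-TZVP is estimated as the one at M06-2X/def2-TZVP plus 1.3 kcal/mol; 0.3 kcal/mol is the margin, that span's farthest reach from its median; such a margin covers the move from one level to the other and says nothing of the error left at the second. On this step: -27.1 kcal/mol plus 1.3 kcal/mol gives -25.8 kcal/mol; the value computed at ωB97M-V/def2-TZVP is -25.7 kcal/mol; the two values lie 0.1 kcal/mol apart, inside the margin; taken over unchanged, the value at M06-2X/def2-TZVP would lie 1.4 kcal/mol from the one at ωB97M-V/def2-TZVP.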